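`CC(C)(C)C1([S@@H+:2][SiH2-:5])CC1>>CC(C)(C)C1([S:2][SiH3:5])CC1`

`CC1([S@H+:2][SiH2-:5])CC1>>CC1([S:2][SiH3:5])CC1`

Each of the two reactions drawn here, read from left to right, is a shift of a hydrogen from sulfur to silicon in the Lewis adduct of a silylene with a single thiol molecule, the second half of the insertion into the S-H bond, computed in the gas phase.

The single change between the two structures is one group on the three-membered carbon ring: the tert-butyl member carries a tert-butyl group where the methyl member carries a methyl group. That group stands on the ring carbon that also bears S2, next to a reacting atom and not on one. Each reactant is a cyclopropane whose sulfur S2 has three bonds, to that ring carbon, to H2 and to silicon Si5. The drawing puts a formal positive charge on S2 and a formal negative charge on Si5, which bears two further hydrogens. In both members the Si5-H2 bond forms and the S2-H2 bond breaks. Each product is a neutral sulfide: the ring carbon bears S2, S2 is bonded to Si5, and Si5 carries three hydrogens.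

A barrier means, for both members, the height above the reactant at its lowest located minimum; each structure is the one optimised at B3LYP-D3(BJ)/def2-SVP, whatever the level of its energy; no lower barrier is named where the two lie within 1.0 kcal/mol; the barriers are given in electronic energy, in the gas phase.

The barriers at B3LYP-D3(BJ)/def2-SVP are 17.5 kcal/mol for the tert-butyl member and 15.9 kcal/mol for the methyl member; between the two lies a gap of 1.6 kcal/mol, the methyl member being the lower.

At ωB97M-V/def2-TZVP the barrier is 21.8 kcal/mol for the tert-butyl member and 20.3 kcal/mol for the methyl member: the two lie 1.5 kcal/mol apart, and the methyl member has the lower barrier.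

Going from B3LYP-D3(BJ)/def2-SVP to ωB97M-V/def2-TZVP, the barrier of the tert-butyl member moves by +4.3 kcal/mol, that of the methyl member by +4.4 kcal/mol; the gap between the two, counted as the methyl member's barrier less the tert-butyl member's, changes from -1.6 kcal/mol to -1.5 kcal/mol, by 0.1 kcal/mol.

Taking the counted pairs of the class together, 123 pairs of 117 reactions, a barrier's move has a median size of 3.8 kcal/mol, a gap's move one of 0.5 kcal/mol, and eight of ten gaps move by no more than 0.9 kcal/mol; taken over the 50 pairs whose gap is called at B3LYP-D3(BJ)/def2-SVP: the same order at ωB97M-V/def2-TZVP in 42, the other order in none, too close to call in 8; the class's count takes in this pair too.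

Should a further pair of this class come up, the estimate of the gap at ωB97M-V/def2-TZVP is the gap at B3LYP-D3(BJ)/def2-SVP, to within 0.9 kcal/mol in eight cases of ten; a single barrier is another matter: its median move, 3.8 kcal/mol, is at least twice the gap's, 0.5 kcal/mol; the 0.9 kcal/mol comes from the spread of the gaps' moves and says nothing of the error of either level.

For this pair the gap's move is 0.1 kcal/mol: within the 0.9 kcal/mol that covers eight cases of ten; the pair's order holds: the methyl member has the lower barrier at B3LYP-D3(BJ)/def2-SVP and at ωB97M-V/def2-TZVP.

How often such an estimate holds was counted on some computed cases of the class; for further cases it may hold less often.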